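In `C[C:9]#[N+:3][S-:1].FC(F)(F)Oc1ccc([C:2]#[N:6])cc1>>C[c:9]1[n:3][s:1][c:2](-c2ccc(OC(F)(F)F)cc2)[n:6]1`, two bonds have to be made, C9-N6 and S1-C2. Nothing breaks outright: C9-N3 and N6-C2, drawn as triple bonds on the left, stay in the product as ring bonds. The product holds a five-membered ring.

As drawn, from left to right, this step is a 1,3-dipolar cycloaddition of a nitrile sulfide to a nitrile.

What sits on the reacting atoms? Partner A is `C[C:9]#[N+:3][S-:1]`, which bears S1, N3 and C9, and partner B is `[N:6]#[C:2]c1ccc(OC(F)(F)F)cc1`, which bears C2 and N6. C9 carries a methyl group, and N3 links C9 to S1, with a formal positive charge on N3 and a formal negative charge on S1. C2 carries a benzene ring, and a trifluoromethoxy group stands para to C2 on that ring. This leaves several questions open. How long are the two new bonds at the transition state? Has one of them come further than the other? What becomes of the two triple bonds? Which partner gives electrons? How high is the barrier, and where does the step end?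

Take the lengths. The saddle point, with a single imaginary frequency of 336i cm-1, has lengths of 2.07 Å for C9-N6 and 2.65 Å for S1-C2 at the transition state.

How far has each bond come in electronic terms? Here by bond order is meant the Wiberg bond order in the IAO basis, by charge the IAO charge, at B3LYP-D3(BJ)/def2-SVP. For the two new bonds, the bond order of C9-N6 at the transition state, 0.29, and that of S1-C2, 0.25, are about the same. At the transition state, C9-N6 and S1-C2 are about equally far along.

And the two drawn triple bonds? The saddle point has a C9-N3 bond order of 2.24 at the transition state and an N6-C2 bond order of 2.55.

Where does this point lie between reactants and product? This is an early transition state, and the two forming bonds have made 22% of their change in bond order on average at the transition state. Is there any intermediate on the way? The path has a single stage.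

Which partner gives electrons? The frontier orbitals offer one way in. Partner A has the HOMO of partner A at -5.7 eV at B3LYP-D3(BJ)/def2-SVP, and partner B has the LUMO of partner B at -1.8 eV at B3LYP-D3(BJ)/def2-SVP. Comparing the two possible pairings, the gap from the HOMO of partner B to the LUMO of partner A at B3LYP-D3(BJ)/def2-SVP, 7.3 eV, is larger than the gap from the HOMO of partner A to the LUMO of partner B at B3LYP-D3(BJ)/def2-SVP, 3.9 eV. The charge on the terminal sulfur is a second way in, and the path has S1 with a charge of -0.16 e at the reactant end of the path and S1 with a charge of -0.06 e at the transition state.

What do the new bonds look like at the far end? The optimised product has C9-N6 at 1.37 Å at the product end of the path and S1-C2 at 1.75 Å.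

That leaves the energies. The level is ωB97M-V/def2-TZVP//B3LYP-D3(BJ)/def2-SVP in the gas phase and the energies are given in electronic energy, unless something else is named; a barrier is counted from the separated molecules. For the climb to the saddle point, the calculation gives a barrier of 6.9 kcal/mol in electronic energy above the separated molecules at ωB97M-V/def2-TZVP//B3LYP-D3(BJ)/def2-SVP in the gas phase.

Where does the step end? The ring product comes with a reaction energy in electronic energy between the separate, relaxed molecules of the two sides at ωB97M-V/def2-TZVP//B3LYP-D3(BJ)/def2-SVP in the gas phase that comes to -57.7 kcal/mol.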